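Bonds made and broken: `c1cc(C2OCCO2)cc([C:2]2=[CH:9][C:5](=[O:7])[C:10](=[O:3])[O:1]2)c1>>c1cc(C2OCCO2)cc([C:2]([CH:9]=[C:5]=[O:7])=[O:1])c1.[C-:10]#[O+:3]` makes none and breaks two, O1-C10 and C10-C5. As drawn, from left to right, this step is a loss of carbon monoxide from a furan-2,3-dione to an alpha-oxoketene.

The reactant `[O:7]=[C:5]1[CH:9]=[C:2](c2cccc(C3OCCO3)c2)[O:1][C:10]1=[O:3]` is built on a five-membered ring of O1, C2, C9, C5 and C10, with O1 as its one ring oxygen. C2 and C9 share the ring's carbon-carbon double bond. C5 carries O7 as a ketone oxygen, and C10, which stands between C5 and O1, carries O3 as a carbonyl oxygen. C9 bears one hydrogen. C2 bears a benzene ring, and meta to C2 on that benzene ring sits a five-membered cyclic acetal, joined through its carbon between the two oxygens. The product `[O:7]=[C:5]=[CH:9][C:2](=[O:1])c1cccc(C2OCCO2)c1` is an open chain: the benzene ring on C2, C2 as a ketone carbon with O1 as its oxygen, then C9 with its hydrogen, then C5 with O7 as the ketene end. O1-C2 rises to a double bond, C9-C2 drops to a single bond, and C5-C9 rises to a double bond. The second product, `[C-:10]#[O+:3]`, holds C10 and O3 alone. C10-O3 rises to a triple bond, with a formal negative charge on C10 and a formal positive charge on O3.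

Barriers are heights above the reactant at its lowest located minimum; nothing was optimised in a solvent model: the gas-phase geometries are kept, and the energy in such a model is computed on them as they are; barriers are told in electronic energy, at B3LYP-D3(BJ)/def2-SVP. For this step the calculation gives a barrier of 31.9 kcal/mol in a conductor-like polarizable continuum model of acetonitrile and of 33.1 kcal/mol in the SMD (solvation model based on density) continuum model of acetonitrile; the shift with the change of model is +1.2 kcal/mol. In the class as counted, 368 steps, the barrier shifts by a median of +1.2 kcal/mol, in eight of ten steps by +0.9 kcal/mol to +1.5 kcal/mol; this step is one of the counted; it lies within that span. Turning to a further step of this class, the barrier in the conductor-like model of acetonitrile plus 1.2 kcal/mol serves as the estimate of the one in the SMD model of acetonitrile; that estimate has a margin of 0.3 kcal/mol, the farthest that the span runs from its median; the margin speaks of the shift alone and leaves open whether either model is right. Put to this step, the rule gives 31.9 kcal/mol plus 1.2 kcal/mol, or 33.1 kcal/mol: to the tenth the barrier computed in the SMD model of acetonitrile; had nothing been added, 1.2 kcal/mol would lie between the two.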